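As a synthetic chemist I start with what hangs on the reacting atoms in the drawing: `C1COC([C:3]([CH:1]=[CH2:6])=[N+:2]=[N-:4])O1>>C1COC([C:3]2=[CH:1][CH2:6][N:4]=[N:2]2)O1`. As drawn, from left to right, this step is a 1,5-electrocyclisation of a vinyldiazo compound to a 3H-pyrazole.

C3 is the diazo carbon, and it carries three things: the diazo nitrogens, a vinyl group and a dioxolane ring. That ring is attached through its carbon between the two oxygens, and this carbon bears one hydrogen. Each ring oxygen is therefore separated from C3 by that one carbon. The vinyl group is made up of C1 and C6: C1 bears one hydrogen and is bonded to C3, while C6 is a methylene end with two hydrogens. The diazo unit runs from C3 through N2 to N4. N2, in the middle, bears the formal plus charge, and N4, the terminal nitrogen, bears the formal minus charge. Neither nitrogen carries any other group.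

The chain C6, C1, C3, N2, N4 holds five atoms, and its two ends are the methylene carbon and the terminal nitrogen. C6-N4 forms, and it is the one new bond in the drawing; no bond is drawn as broken. C6-C1 and C3-N2 each drop to a single bond, and C1-C3 rises to a double bond. N2-N4 is drawn as a double bond in both structures.

What is new in the product is a five-membered ring of C3, C1, C6, N4 and N2, with no formal charge on either nitrogen. C6 is now a saturated ring carbon with its two hydrogens, and C3 holds the dioxolane ring.

The geometries come from B3LYP-D3(BJ)/def2-SVP; the barriers, electronic energies in the gas phase, count from the reactant at its lowest located minimum. The barrier of this step: 26.6 kcal/mol at B3LYP-D3(BJ)/def2-SVP; 25.9 kcal/mol at ωB97M-V/def2-TZVP; the move, -0.7 kcal/mol. In its class, 54 steps computed alike, the same change comes to +0.5 kcal/mol in the median and to between -0.5 kcal/mol and +1.0 kcal/mol in eight of ten: this step lies under the lower end of that span. Between B3LYP-D3(BJ)/def2-SVP and ωB97M-V/def2-TZVP the class's median move is small, +0.5 kcal/mol: on a next step of this class computed alike it is the allowance that counts: 1.0 kcal/mol around the barrier at B3LYP-D3(BJ)/def2-SVP with the median added, as in eight of ten or more of these steps. For this step the sum is 27.1 kcal/mol and the barrier at ωB97M-V/def2-TZVP 25.9 kcal/mol: 1.2 kcal/mol apart, outside the allowance; without the median added the miss is 0.7 kcal/mol; this step is itself among the 54 steps counted.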